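At the reactant end of the path, before any bond has started to change, the two partners are still the molecules on the left of the drawn reaction: `[CH2:5]=[S+:7][O-:3].CC(C)(C)C(=O)[CH:8]=[CH2:2]>>CC(C)(C)C(=O)[C@H:8]1[CH2:5][S:7][O:3][CH2:2]1`. The step drawn here, read from left to right, is a 1,3-dipolar cycloaddition of a sulfine (a thiocarbonyl oxide) to an alkene. The sulfine, `[CH2:5]=[S+:7][O-:3]`, is a chain of three heavy atoms. Its carbon, C5, carries two hydrogens and no other group, and a double bond joins it to S7. S7 has a formal positive charge and is joined by a single bond to O3, which has a formal negative charge. The alkene, `CC(C)(C)C(=O)[CH:8]=[CH2:2]`, is a ketone with a vinyl group on one side of the carbonyl and a tert-butyl group on the other. Its double bond joins C8 and C2. C2 is the terminal methylene, with two hydrogens and no other group. C8 carries one hydrogen and the carbonyl carbon, so the acyl group stands directly on a reacting atom, and the tert-butyl group sits on that carbonyl carbon. Each partner thus offers two reacting ends to the other. Two bonds form. The new bond C5-C8 joins the sulfine carbon to the acyl-bearing carbon of the alkene, and the new bond O3-C2 joins the sulfine oxygen to the terminal methylene. C5-S7 drops to a single bond, and C8-C2 drops to a single bond. The bond between S7 and O3 is drawn single on both sides of the arrow, and no bond is drawn as broken. The product is `CC(C)(C)C(=O)[C@H:8]1[CH2:5][S:7][O:3][CH2:2]1`. In it C8, C5, S7, O3 and C2 close a saturated ring in which sulfur and oxygen stand side by side, and the formal charges on S7 and O3 are gone. C8 now carries hydrogen, the acyl group, C5 and C2, and it is drawn as a stereocentre of defined configuration. The carbonyl and the tert-butyl group stay outside the ring, attached through C8, and none of their bonds is among those that change. At the saddle point the reacting atoms form a ring of five atoms, and the calculation has this transition state exo, with the ketone's carbonyl group s-cis to the reacting double bond C8-C2. Energies are electronic, at B3LYP-D3(BJ)/def2-SVP in the gas phase, counted from the complex of the two partners; how far a bond has come means the share made of its change in Wiberg bond order between the path's two ends. The barrier comes to 14.2 kcal/mol, the reaction energy to -33.9 kcal/mol. The saddle point in numbers: C5-C8 2.35 Å (bond order 0.32) and O3-C2 1.99 Å (bond order 0.41). On the mean the two forming bonds have come 37% of their way at the saddle point; the 299 steps of its class computed alike show a median of 37%, eight of ten between 33% and 39%: this step lies inside that span. Up to a reaction energy of -30.6 kcal/mol, their median, these steps make up the more downhill half, with saddle points at a median of 36%; the other half at 38%: in this class the bonds have come less far at the saddle points of the more downhill steps; this step is of the more downhill half. The 87 classes computed alike, cut in three by their median reaction energies: in the most downhill third (-107.9 kcal/mol to -31.5 kcal/mol) the classes' saddle points lie at a median of 27%, in the middle third at 39%, in the third at the uphill end (-9.5 kcal/mol to +39.7 kcal/mol) at 51%; this step's class, at -30.6 kcal/mol, is of the middle third; for related steps textbooks know this direction, the more downhill the earlier the saddle point, as the Hammond postulate. In this step's class the bonds have come within 4 points of the class's median in eight of ten or more of the steps: so much to allow for on a next step of the class; less far the more downhill that next step is. The def2-SVP basis is too small for the bonds of oxidised sulfur. With the geometries unchanged, a better level, ωB97M-V/def2-TZVP, gives this step a barrier of 22.1 kcal/mol and a reaction energy of -28.9 kcal/mol. At ωB97M-V/def2-TZVP the median reaction energy for this step's class would be about -27 kcal/mol in place of -30.6 kcal/mol.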